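Let us put the step on the board: `C[C@@H:2]1[C:4](=[O:8])[CH2:3][CH:5]=[C:6]1c1ccc(Cl)cc1>>C/[CH:2]=[C:6](/c1ccc(Cl)cc1)[CH:5]=[CH2:3].[C-:4]#[O+:8]`. The forecaster thought that C4 would leave the five-membered ring with O8 as carbon monoxide, and it reasoned that the ring would open to a conjugated diene. As drawn, from left to right, this step is a cheletropic loss of carbon monoxide from a cyclic ketone to a diene.

Let us read the drawing slowly. The ring runs C2, C4, C3, C5, C6 and back to C2. C4 is the carbonyl carbon, C2 carries the methyl group, C3 is a methylene, and C6 carries the chlorophenyl group. C2-C4 and C3-C4 break, C2-C6 and C5-C3 rise to double bonds, and C6-C5 drops to a single bond. C4-O8 ends as the triple bond of carbon monoxide.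

Now we follow the forecaster through the cost of all this. The forecaster reasoned that two strong carbon-carbon single bonds would have to stretch before the new pi bonds and the strong carbon-oxygen triple bond repaid the cost. The aryl group on C6 should conjugate with the new C2-C6 double bond, and that conjugation should pull the barrier down. The methyl group on C2 should help that carbon hold partial radical or cationic character during the stretch. The forecaster concluded that C2-C4 would be the longer breaking bond at the saddle point, and it expected C3-C4 at the methylene end to trail. Both bonds should stretch beyond a normal single bond. The forecaster pictured the saddle point in the middle of the path, and it called that central.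

Let us turn to the calculation and look at the saddle point it locates, with a single imaginary frequency of 496i cm-1; the path has a single stage. We take the bond to the methyl-bearing carbon, with C2-C4 measuring 1.54 Å at the reactant end of the path and C2-C4 measuring 2.02 Å at the transition state. The forecast of 2.30 Å for C2-C4 was 0.28 Å too long. Across the ring, on the methylene side, we write down C3-C4 measuring 1.53 Å at the reactant end of the path and C3-C4 measuring 2.27 Å at the transition state. The forecast of 2.05 Å for C3-C4 was 0.22 Å too short. Side by side on the board, C2-C4 at the transition state, 2.02 Å, is shorter than C3-C4, 2.27 Å.

Lengths give us one view of the saddle point, and bond orders give us another; bond orders are Wiberg bond orders in the IAO basis and charges are IAO charges, at B3LYP-D3(BJ)/def2-SVP. The two breaking bonds come with a C2-C4 bond order of 0.45 at the transition state and a C3-C4 bond order of 0.33. The remaining framework has a C2-C6 bond order of 1.30, a C5-C3 bond order of 1.49 and a C6-C5 bond order of 1.36. The departing fragment has a C4-O8 bond order of 2.25. C4 itself carries 0.39 e on C4 at the reactant end of the path and 0.20 e on C4 at the transition state.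

How far have the breaking bonds come? Written as progress, C2-C4 has made 53% of its change in bond order, and C3-C4 has made 66% of its change in bond order. On average the two breaking bonds stand at 59% of their change in bond order. The calculation also assigns the pair a synchronicity of 0.89 at the transition state. In the motion across the saddle point, C2-C4 makes up 61% of the stretching of the two breaking bonds in the imaginary mode, and C3-C4 makes up 39% of the stretching of the two breaking bonds in the imaginary mode. So where on the path does this structure stand? The blind forecast that the transition state would be central holds: the saddle point is central.

That leaves the energy of the whole event. Energies are given in electronic energy with zero-point energy at ωB97M-V/def2-TZVP//B3LYP-D3(BJ)/def2-SVP in the gas phase, unless something else is named, and a barrier is counted from the minimum at the reactant end of the path. For the step from end to end, the calculation gives a 21.5 kcal/mol reaction energy in electronic energy with zero-point energy between the minima at the two ends of the path at ωB97M-V/def2-TZVP//B3LYP-D3(BJ)/def2-SVP in the gas phase. We also ask what a surrounding continuum does to the climb. Going from the gas phase to the SMD (solvation model based on density) continuum model of toluene at B3LYP-D3(BJ)/def2-SVP, in electronic energy, raises the barrier, counted from the reactant at its lowest located minimum, by 2.4 kcal/mol. Going from the gas phase to the SMD (solvation model based on density) continuum model of acetonitrile at B3LYP-D3(BJ)/def2-SVP, in electronic energy, raises the barrier, counted from the reactant at its lowest located minimum, by 3.3 kcal/mol. Back in the gas phase, we come to the climb itself: keeping the structures of the saddle point and of the minima on both sides as B3LYP-D3(BJ)/def2-SVP gave them, the barrier in electronic energy with zero-point energy above the minimum at the reactant end of the path in the gas phase is 54.2 kcal/mol at B3LYP-D3(BJ)/def2-SVP, 53.1 kcal/mol at B3LYP/6-31G(d), 54.5 kcal/mol at M06-2X/6-311+G(d,p), 59.2 kcal/mol at ωB97X-D/6-311+G(d,p) and 56.8 kcal/mol at ωB97M-V/def2-TZVP. The blind forecast of 44.0 kcal/mol for the barrier in electronic energy with zero-point energy above the minimum at the reactant end of the path at ωB97M-V/def2-TZVP//B3LYP-D3(BJ)/def2-SVP in the gas phase was 12.8 kcal/mol too low.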